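The methyl member is drawn as `C[C:2]1=[CH:7][CH:5]=[CH:4]C1.FC(F)[CH:8]=[O:1]>>C[C@:2]12C[C@H:4]([CH:5]=[CH:7]1)[C@H:8](C(F)F)[O:1]2`. Its diene, `C[C:2]1=[CH:7][CH:5]=[CH:4]C1`, carries the methyl group on C2, and its aldehyde, `[O:1]=[CH:8]C(F)F`, carries a difluoromethyl group on C8. The chloro member starts from `Cl[C:2]1=[CH:7][CH:5]=[CH:4]C1` and the same aldehyde, with a chlorine atom on C2 in place of the methyl group. Nothing else differs.

Two bonds form, C4-C8 and C2-O1, and the products are `C[C@@:2]12[CH:7]=[CH:5][C@@H:4](C1)[C@H:8](C(F)F)[O:1]2` and `FC(F)[C@@H:8]1[O:1][C@:2]2(Cl)[CH:7]=[CH:5][C@H:4]1C2`. C5-C7 rises to a double bond, while C4-C5 and C7-C2 drop to single bonds and C8-O1 drops to a single bond. The changed group stands on an atom that gains a bond, C2, and it stays there in the product.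

Does the swap on C2 alter the barrier, and in which direction? Here the level is ωB97M-V/def2-TZVP//B3LYP-D3(BJ)/def2-SVP in the gas phase, energies are told in electronic energy and a barrier is measured from the separated molecules, save where something else is named. From the methyl member to the chloro member the barrier in electronic energy above the separated molecules at ωB97M-V/def2-TZVP//B3LYP-D3(BJ)/def2-SVP in the gas phase goes up by 3.4 kcal/mol, from 9.4 kcal/mol to 12.8 kcal/mol.

The transition states come next. At either member's transition state the reacting atoms form a ring of six atoms, and the shape is endo. By bond order is meant the Wiberg bond order in the IAO basis, by charge the IAO charge, at B3LYP-D3(BJ)/def2-SVP. Attention goes to C2-O1, the new bond on the atom that carries the changed group, and then to C4-C8 at the other end of the diene. How long is each of them, and what charge sits on C4, C8 and O1? The two members are about the same in the C4-C8 distance, the C2-O1 distance, the charge on C4, the charge on C8 and the charge on O1, all at the transition state.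

Which of the two new bonds has come further in each member? At the transition state of the methyl member, C4-C8 is further along than C2-O1, and at the transition state of the chloro member, C4-C8 is further along than C2-O1. Where along the path does the saddle point stand? The transition state is central in both members.

C2 stands outside that list of charges, and C2 is the carbon that bears the group. What charge does it hold in each member? The charge on C2 at the transition state of the methyl member, 0.16 e, is more positive than that at the transition state of the chloro member, 0.10 e.

Where does the step end for each group? The reaction energy in electronic energy between the separate, relaxed molecules of the two sides at ωB97M-V/def2-TZVP//B3LYP-D3(BJ)/def2-SVP in the gas phase for the methyl member, -21.2 kcal/mol, is lower than that for the chloro member, -19.2 kcal/mol.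

A second pair of barriers comes from the method that gave the geometries: the barrier in electronic energy above the separated molecules at B3LYP-D3(BJ)/def2-SVP in the gas phase for the chloro member, 8.7 kcal/mol, is higher than that for the methyl member, 5.5 kcal/mol.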